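Let us take this case slowly, and start with nothing but the drawings. One partner is `CC(C)=[N+]=[N-]`, with labels `C[C:5](C)=[N+:3]=[N-:2]`. C5 carries two methyl groups and is double-bonded to N3, which bears the formal positive charge; N3 in turn is double-bonded to the terminal N2, which bears the formal negative charge. The other partner is `C=C(C)C`, with labels `C[C:6](C)=[CH2:9]`. Here C6 carries two methyl groups as well, while C9 is a plain methylene end. So you have two carbon atoms each dressed with two methyl groups, one terminal nitrogen with nothing on it, and one carbon that holds only hydrogens.

Now look at the product, `C[C:5]1(C)[N:3]=[N:2][CH2:9][C:6]1(C)C`. It is a ring of five atoms. What has to happen to get there? The C5-C6 bond forms, joining the two carbons that carry the methyl groups. The N2-C9 bond forms, joining the terminal nitrogen to the methylene end. In the drawing, C5-N3 drops to a single bond and C6-C9 drops to a single bond. At the transition state the reacting atoms form a ring of five atoms.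

That leaves you with questions the drawings cannot settle. Where on the path does the transition state lie? How far have the two new bonds come there? How many stages does the path have? And how high is the climb?

To follow bonds along a path you need a yardstick: by bond order is meant the Wiberg bond order in the IAO basis, by charge the IAO charge. You also need a convention for the energies: what follows is electronic energy at B3LYP-D3(BJ)/def2-SVP in the gas phase wherever nothing else is named, with each barrier counted from the complex of the two partners.

Begin at the reactant end and look at the two gaps that have to close, one between the methyl-bearing carbons and one between nitrogen and the methylene end. In the calculation, 4% into the stretch of the path in which the bonds change, the electronic energy at B3LYP-D3(BJ)/def2-SVP in the gas phase stands at 10.0 kcal/mol above the complex of the two partners; C5-C6 is 2.78 Å long (bond order 0.05), N2-C9 is 2.54 Å long (0.07).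

Where is the top of the hill? On the computed path, the transition state lies at 42% of the stretch of the path in which the bonds change. And how is that position to be judged? Judged by how far the bond changes have come, the transition state is early.

Which of the two new bonds has come further at that point? The bond orders say that N2-C9 and C5-C6 are about equally far along at the transition state. You can also ask where each bond passes its midpoint. C5-C6 reaches half of its change at 53% of the stretch of the path in which the bonds change. For the other one, N2-C9 reaches half of its change at 53% of that stretch. And the number of stages? Along the path the bonds change in one stage.

Now the height. The saddle point corresponds to a 19.7 kcal/mol barrier in electronic energy above the complex of the two partners at B3LYP-D3(BJ)/def2-SVP in the gas phase. Taking the same geometries to the second level, you obtain a 22.0 kcal/mol barrier in electronic energy above the complex of the two partners at ωB97M-V/def2-TZVP//B3LYP-D3(BJ)/def2-SVP in the gas phase.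

Finally, walk over to the product end and look once again at the same two contacts, now as ring bonds. There, 99% into the stretch of the path in which the bonds change, the electronic energy at B3LYP-D3(BJ)/def2-SVP in the gas phase stands at 16.9 kcal/mol below the complex of the two partners; C5-C6 is 1.74 Å long (bond order 0.88), N2-C9 is 1.56 Å long (0.95).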